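How high is the barrier of the step `CCC(=O)[C:1](=[O:5])[C@@H:3](C)[Si:6](C)(C)C>>CCC(=O)/[C:1]([O:5][Si:6](C)(C)C)=[CH:3]\C`, how long are the two bonds to silicon at its transition state, and where on the path does that state stand?

The forecaster pictured the silicon as a bridge between the carbon it would leave and the oxygen it would approach. It reasoned that the silicon would be briefly five-coordinate at that point. The forecaster pictured a cyclic transition state spanning C3, C1, O5 and Si6.

The drawing gives the frame for this. In the reactant, C1 carries O5 and is joined to a second carbonyl carbon, which bears an ethyl group. On its other side C1 is joined to C3, which bears a hydrogen, a methyl group and the trimethylsilyl group with Si6. In the product, O5 links C1 to Si6, and C1 and C3 are doubly bonded. The carbonyl group next to the ethyl group is drawn alike on both sides. Si6-O5 forms and Si6-C3 breaks, while C3-C1 rises to a double bond and C1-O5 drops to a single bond.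

As drawn, from left to right, this step is a 1,3-shift of a silyl group from carbon to oxygen.

The forecaster reasoned that the second carbonyl group would stabilise the negative charge developing as Si6-C3 loosened. It mistakenly reasoned that this charge would be spread over both carbonyl oxygens, though resonance can carry it from C3 only to O5, as the second carbonyl group is cross-conjugated. The forecaster thought the three methyl groups on silicon would make the silicon willing to expand its coordination, which is probably mistaken, since it is electronegative substituents that favour this. The forecaster inferred a barrier below that of a silyl ketone with one carbonyl group because of this supposed extra stabilisation. It expected Si6-C3 to be clearly stretched at the transition state. It expected Si6-O5 to be already developed there but still longer than a normal single bond. The forecaster concluded that the transition state would be central in bond progress.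

What follows is electronic energy at ωB97M-V/def2-TZVP on geometries from B3LYP-D3(BJ)/def2-SVP in the gas phase wherever nothing else is named, with each barrier counted from the minimum at the reactant end of the path. The step as a whole comes with a -14.6 kcal/mol reaction energy in electronic energy between the minima at the two ends of the path at ωB97M-V/def2-TZVP//B3LYP-D3(BJ)/def2-SVP in the gas phase. The climb itself amounts to a barrier of 29.2 kcal/mol in electronic energy above the minimum at the reactant end of the path at ωB97M-V/def2-TZVP//B3LYP-D3(BJ)/def2-SVP in the gas phase. The blind forecast of 27.0 kcal/mol for the barrier in electronic energy above the minimum at the reactant end of the path at ωB97M-V/def2-TZVP//B3LYP-D3(BJ)/def2-SVP in the gas phase lies 2.2 kcal/mol under the calculated value.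

Next comes the geometry of the saddle point, bond by bond. The bond that breaks opens with Si6-C3 measuring 1.94 Å at the reactant end of the path and comes to Si6-C3 measuring 2.29 Å at the transition state. For that distance, the forecast of 2.30 Å for Si6-C3 is 0.01 Å longer than the calculated value and counts as a hit. The geometries of the bond to oxygen give Si6-O5 measuring 1.70 Å at the product end of the path and Si6-O5 measuring 2.03 Å at the transition state. The forecast of 2.10 Å for Si6-O5 is 0.07 Å longer than the calculated value and counts as a hit.

One motion carries the molecule across the saddle point, and the optimised structure has a single imaginary frequency of 386i cm-1. Of the stretching of the two forming and breaking bonds in the imaginary mode, Si6-O5 makes up 46%, and of the stretching of the two forming and breaking bonds in the imaginary mode, Si6-C3 makes up 54%.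

The bond orders then describe the reacting unit at one moment of the path. Charges are IAO charges and bond orders are Wiberg bond orders in the IAO basis, at B3LYP-D3(BJ)/def2-SVP. The two bonds to silicon stand at an Si6-O5 bond order of 0.37 at the transition state and an Si6-C3 bond order of 0.35. The carbon-carbon and carbon-oxygen bonds of the former carbonyl unit stand at a C3-C1 bond order of 1.38 and a C1-O5 bond order of 1.36.

Charges on the three atoms that carry the shift come next. The migrating silicon pairs Si6 with a charge of 1.11 e at the reactant end of the path with Si6 with a charge of 1.19 e at the transition state. The carbon it departs from pairs C3 with a charge of -0.40 e at the reactant end of the path with C3 with a charge of -0.32 e at the transition state. The oxygen that receives it pairs O5 with a charge of -0.41 e at the reactant end of the path with O5 with a charge of -0.52 e at the transition state.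

That leaves the position of the transition state on the path. Along the path the bonds change in one stage, and the computed structure has a synchronicity of 0.93 at the transition state. Si6-O5 has covered 48% of the way to its product bond order at the transition state, and Si6-C3 has covered 55% of the way to its product bond order. On average the two forming and breaking bonds stand at 51% of their change in bond order. The blind forecast that the transition state would be central holds: the transition state is central.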